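As drawn, the two reactions share one alkyne, `FC(F)(F)[C:7]#[C:2]C(F)(F)F`, with a trifluoromethyl group on each of its carbons, C7 and C2. The partner is `C[C:1](C)=[S+:3][O-:4]` in the methyl member and `[O-:4][S+:3]=[C:1](C1CC1)C1CC1` in the cyclopropyl member. In both, C1 is bonded to S3 and S3 to O4, and the two groups on C1 are the one difference. Two bonds form, C1-C7 and O4-C2, and a ring of five atoms closes through C1, S3, O4, C2 and C7. The change sits directly on an atom that gains a bond.

From these structures one would expect two effects to pull against each other. The forecaster reasoned that cyclopropyl groups would donate into the adjacent double bond more strongly than methyl groups and should make the reactant a somewhat better partner for the alkyne. It reasoned that this conjugation would be lost as C1 turned tetrahedral. The forecaster expected the two rings to stand in the way of C1-C7, beside the trifluoromethyl group on C7. The forecaster concluded that the methyl member would have the lower barrier, and it guessed a size for the gap.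

Barriers are counted from the separated molecules; unless something else is named they are given in electronic energy, in the gas phase, at ωB97M-V/def2-TZVP//B3LYP-D3(BJ)/def2-SVP. The blind forecast that the methyl member would have the lower barrier does not hold: the barrier in electronic energy above the separated molecules at ωB97M-V/def2-TZVP//B3LYP-D3(BJ)/def2-SVP in the gas phase for the cyclopropyl member, 13.0 kcal/mol, is lower than that for the methyl member, 14.7 kcal/mol. As for the width of the gap, the blind forecast of 2.0 kcal/mol for the gap by which the methyl member would lie below the other, both barriers taken in electronic energy above the separated molecules at ωB97M-V/def2-TZVP//B3LYP-D3(BJ)/def2-SVP in the gas phase, came out 3.7 kcal/mol too large. Read from one member to the other, the barrier in electronic energy above the separated molecules at ωB97M-V/def2-TZVP//B3LYP-D3(BJ)/def2-SVP in the gas phase of the cyclopropyl member lies 1.7 kcal/mol below that of the methyl member.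

At each transition state the reacting atoms form a ring of five atoms. The varied groups stand on C1. The bond to look at is C1-C7: C1-C7 at the transition state of the cyclopropyl member, 2.67 Å, is longer than that bond at the transition state of the methyl member, 2.44 Å. The other forming bond is O4-C2: O4-C2 at the transition state of the cyclopropyl member, 1.83 Å, is shorter than that bond at the transition state of the methyl member, 1.96 Å.

The bond orders are of Wiberg's kind, in the IAO basis, at B3LYP-D3(BJ)/def2-SVP. How far have the two forming bonds come? The transition state is early in both members, and the mean share of their change in bond order that the two forming bonds have made at the transition state of the methyl member, 29%, and that at the transition state of the cyclopropyl member, 28%, are about the same. Bond by bond, O4-C2 is further along than C1-C7 at the transition state of the cyclopropyl member. How evenly do the two bonds change? The synchronicity at the transition state of the methyl member, 0.85, is larger than that at the transition state of the cyclopropyl member, 0.59.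

The step ends in `C[C:1]1(C)[S:3][O:4][C:2](C(F)(F)F)=[C:7]1C(F)(F)F` and `FC(F)(F)[C:2]1=[C:7](C(F)(F)F)[C:1](C2CC2)(C2CC2)[S:3][O:4]1`, each a five-membered ring with C7 and C2 joined by a double bond. The reaction energy in electronic energy between the separate, relaxed molecules of the two sides at ωB97M-V/def2-TZVP//B3LYP-D3(BJ)/def2-SVP in the gas phase for the methyl member, -54.4 kcal/mol, and that for the cyclopropyl member, -54.9 kcal/mol, are about the same.

Does the barrier go along with a bond distance at the transition state?

In this pair the lower barrier in electronic energy above the separated molecules at ωB97M-V/def2-TZVP//B3LYP-D3(BJ)/def2-SVP in the gas phase goes with the shorter O4-C2 distance at the transition state.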